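What the forecaster had in front of it: the structures, the bonds that change, the level, the medium and the question asked. What it lacked: every number of the calculation. The step as drawn is `C/[N+:3]([CH2-:4])=[CH:7]\C.CO[C:9]#[C:8]C>>CO[C:9]1=[C:8](C)[CH2:4][N:3](C)[C@H:7]1C`. The step drawn here, read from left to right, is a 1,3-dipolar cycloaddition of an azomethine ylide to an alkyne. Naming the two molecules: partner A is `[CH2-:4]/[N+:3](C)=[CH:7]/C`, which bears N3, C4 and C7, and partner B is `C[C:8]#[C:9]OC`, which bears C8 and C9.

Reading the drawing first. In partner A, N3 carries a methyl group and the positive formal charge. It is joined to C4, a methylene carbon with the negative formal charge, and by a double bond to C7, which bears a methyl group and one hydrogen. In partner B, C9 bears the methoxy group and C8 bears a methyl group, with a triple bond between them. On the product side C7-C9 and C4-C8 are new bonds, and the drawn ring holds five atoms: N3, C4, C8, C9 and C7. The double bond of that ring lies between C8 and C9.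

The forecaster reasoned that the oxygen on C9 would push electron density onto C8. It reasoned that C8 would then be the nucleophilic end and C9 the more electrophilic one. C4 should be the open, strongly nucleophilic end of partner A, while C7 should be harder to reach because of its methyl group. The forecaster mistook C4-C8 for the better-matched pairing, though joining the two ends it had called nucleophilic is a polarity mismatch, and expected that contact to be the more developed one at the transition state. C7-C9 was expected to be noticeably longer, since two substituted carbons would meet there.

For the energy, the forecaster thought of the dipole as highly reactive. It reasoned that trading two pi bonds for two sigma bonds would make the step strongly exothermic. The forecaster argued that an electron-rich alkyne would be a slightly mismatched partner for an electron-rich dipole, which should push the barrier up somewhat. It also expected gas-phase electronic energies without thermal corrections to sit lower than free-energy barriers. The transition state was expected to come early on the path, with both bonds still long and the ring still unformed.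

Now the calculation, one contact at a time. The optimised saddle point has C7-C9 measuring 2.51 Å at the transition state; the forecast of 2.60 Å for C7-C9 came out 0.09 Å too long, which counts as a hit. The other contact comes with C4-C8 measuring 2.74 Å; the forecast of 2.20 Å for C4-C8 came out 0.54 Å too short. The guess that C7-C9 would be the longer contact did not hold: it is the shorter of the two. For scale, the path ends with C7-C9 measuring 1.53 Å at the product end of the path and C4-C8 measuring 1.52 Å.

Next, the energies. Unless something else is named, an energy here is an electronic energy at ωB97M-V/def2-TZVP on geometries from B3LYP-D3(BJ)/def2-SVP in the gas phase and a barrier is counted from the separated molecules. The calculation gives a barrier of 4.5 kcal/mol at ωB97M-V/def2-TZVP//B3LYP-D3(BJ)/def2-SVP in the gas phase, in electronic energy, above the complex of the two partners. The same saddle point also carries a barrier of -0.6 kcal/mol at ωB97M-V/def2-TZVP//B3LYP-D3(BJ)/def2-SVP in the gas phase, in electronic energy, above the separated molecules. The blind forecast of 14.0 kcal/mol for the barrier in electronic energy above the separated molecules at ωB97M-V/def2-TZVP//B3LYP-D3(BJ)/def2-SVP in the gas phase came out 14.6 kcal/mol too high. Counted from the separated molecules this barrier is negative: the two first bind to a complex 5.1 kcal/mol below them, and the saddle point still lies below where they started.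

Across the whole step there is a reaction energy of -98.5 kcal/mol at ωB97M-V/def2-TZVP//B3LYP-D3(BJ)/def2-SVP in the gas phase, in electronic energy, between the separate, relaxed molecules of the two sides. At the saddle point itself, the cost of bending the partners comes in here: the electronic distortion energy of partner A at B3LYP-D3(BJ)/def2-SVP in the gas phase, 2.5 kcal/mol, is smaller than that of partner B, 5.9 kcal/mol. Against that cost stands an electronic interaction energy of -10.9 kcal/mol between the two distorted partners at the transition state at B3LYP-D3(BJ)/def2-SVP in the gas phase.

On the orbitals, the gap from the HOMO of partner A to the LUMO of partner B at B3LYP-D3(BJ)/def2-SVP, 5.4 eV, is smaller than the gap from the HOMO of partner B to the LUMO of partner A at B3LYP-D3(BJ)/def2-SVP, 6.3 eV. By bond order is meant the Wiberg bond order in the IAO basis, by charge the IAO charge, at B3LYP-D3(BJ)/def2-SVP. Charge moves between the partners as well: partner A has given up 0.13 e of charge at the transition state, and partner B has taken up 0.13 e of charge at the transition state.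

That leaves the bonds themselves. The two new contacts show a C7-C9 bond order of 0.14 at the transition state and a C4-C8 bond order of 0.13. The bonds of the partners stand at a C7-N3 bond order of 1.35, a C4-N3 bond order of 1.35 and a C9-C8 bond order of 2.55. Along the path the bonds change in one stage. In terms of progress, C7-C9 has covered 15% of the way to its product bond order at the transition state, and C4-C8 has covered 13% of the way to its product bond order. On average the two forming bonds stand at 14% of their change in bond order. As for the place of the saddle point on the path, the blind forecast that the transition state would be early holds: the transition state is early.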